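`COC(=O)c1cc[c:7]([CH-:9][O:8][CH2:2][CH:1]=[CH2:4])cc1`

The forecaster thought of the carbanion at C9 before anything else. We write the whole step on the board: `COC(=O)c1cc[c:7]([CH-:9][O:8][CH2:2][CH:1]=[CH2:4])cc1>>COC(=O)c1cc[c:7]([C@@H:9]([CH2:4][CH:1]=[CH2:2])[O-:8])cc1`. As drawn, from left to right, this step is a [2,3]-Wittig rearrangement.

Let us read the drawing. C9 carries the negative charge and is joined to the ring carbon C7, and the ester group stands para to C7. O8 links C9 to the allyl group, whose atoms run C2, C1, C4, with the double bond between C1 and C4. On the right of the arrow C4-C9 forms, C2-O8 breaks, C1-C2 rises to a double bond and C4-C1 drops to a single bond, and the negative charge sits on O8. Going round C9, O8, C2, C1, C4 and back to C9, we count a ring of five atoms.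

The forecaster reasoned that the aryl ring and its ester group would spread the charge of C9 and lower the reactant. That should raise the barrier somewhat, because the charge would have to gather back onto C9 for the bond to C4 to form. The forecaster argued the other side too. A carbanion would become an oxygen anion, a far better home for the charge, and a carbon-carbon bond would replace a carbon-oxygen bond, so the driving force should be large. The forecaster concluded that so strong a step should have an early transition state. The forming bond C4-C9 should still be long there, and the breaking bond C2-O8 should be stretched only in part. The forecaster judged that these two effects should fix the height of the barrier.

Now we take up the calculation. Before any energy goes on the board we need the convention: energies are given in electronic energy at ωB97M-V/def2-TZVP//B3LYP-D3(BJ)/def2-SVP in the gas phase, unless something else is named, and a barrier is counted from the minimum at the reactant end of the path. The climb from the carbanion to the saddle point comes out as a barrier of 15.7 kcal/mol in electronic energy above the minimum at the reactant end of the path at ωB97M-V/def2-TZVP//B3LYP-D3(BJ)/def2-SVP in the gas phase. The blind forecast of 14.0 kcal/mol for the barrier in electronic energy above the minimum at the reactant end of the path at ωB97M-V/def2-TZVP//B3LYP-D3(BJ)/def2-SVP in the gas phase lies 1.7 kcal/mol under the calculated value and counts as a hit. Beyond the saddle point lies the oxygen anion, and the whole step carries a reaction energy in electronic energy between the minima at the two ends of the path at ωB97M-V/def2-TZVP//B3LYP-D3(BJ)/def2-SVP in the gas phase that comes to -12.3 kcal/mol.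

Now the breaking bond. We start from a C2-O8 distance of 1.40 Å at the reactant end of the path, and the optimised saddle point has a C2-O8 distance of 1.80 Å at the transition state. The forecast of 1.95 Å for C2-O8 is 0.15 Å longer than the calculated value and counts as a hit. The forming bond goes on the board next, with a C4-C9 distance of 2.87 Å in the calculation. The forecast of 2.25 Å for C4-C9 is 0.62 Å shorter than the calculated value. The new bond closes at a C4-C9 distance of 1.62 Å at the product end of the path.

We want bond orders and charges too, and we define them here: charges are IAO charges and bond orders are Wiberg bond orders in the IAO basis, at B3LYP-D3(BJ)/def2-SVP. The allyl part of the saddle point shows a C1-C2 bond order of 1.25 at the transition state and a C4-C1 bond order of 1.69. On the benzylic side we write an O8-C9 bond order of 1.28 and a C9-C7 bond order of 1.33. One end of the allyl unit has C2 with a charge of -0.02 e at the reactant end of the path and C2 with a charge of -0.17 e at the transition state. At the other end we find C4 with a charge of -0.33 e at the reactant end of the path and C4 with a charge of -0.32 e at the transition state.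

How far have the two bonds that form and break come? The saddle point has a C4-C9 bond order of 0.10 and a C2-O8 bond order of 0.55. C4-C9 has covered 10% of the way to its product bond order, and C2-O8 has covered 46% of the way to its product bond order. C2-O8 is further along than C4-C9 at the transition state. On average the two forming and breaking bonds stand at 28% of their change in bond order at the transition state, with a synchronicity of 0.37 at the transition state. The blind forecast that the transition state would be early holds: the transition state is early.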